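The bonds at stake lie in this step, `[Pd:3](<-[C:4]1N(c2c(C)cccc2C)C=CN1c1c(C)cccc1C)([Br:6])[C@H:5](C(OC)=O)[CH2:1]c1cc(N)c2c(c(-c3cc(OC)ccc3)c([nH]c2c1)=O)O>>[PdH:3]<-1(<-[C:4]2N(C=CN2c2c(cccc2C)C)c2c(cccc2C)C)(<-[CH:5](=[CH:1]1c1cc2c(c(N)c1)c(c(-c1cc(OC)ccc1)c(=O)[nH]2)O)C(=O)OC)[Br:6]`: as drawn, Pd3-H1 forms, and C1-H1 breaks; C1 joins Pd3 as part of the bound alkene. The step is the loss of a beta hydrogen from a palladium alkyl to the metal. In the starting complex Pd3 carries a dixylyl imidazolylidene carbene and bromide; C5 carries a methyl ester, and C1 carries an aryl ring fused into a quinolinone with amino, hydroxyl and methoxyphenyl groups. The source of both geometries and energies is OrbMol v2, a neural network potential. Though it is not drawn, at the start H1 and C1 are already held by Pd3, an agostic contact. The other steps of the cycle were not computed.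

The forecast, which saw a note on the starting form, the drawing and the kind of step and no number, took the C1-H1 bond to be stretched already and H1 to be near Pd3, with no ligand needing to leave, and it therefore looked for a small barrier, spent mostly on rotating C5-C1 towards the plane of the metal. It judged that the bromide, opposite the agostic hydrogen, suited the developing hydride and kept the metal electron-rich. It held that the strongly donating carbene opposite C5 weakened Pd3-C5 and helped C5 slip towards side-on contact, while its xylyl walls obstructed the site only in part. The ester on C5 looked to it like a slight cost, strengthening the starting metal-carbon bond through enolate character, and the electron-rich aryl ring on C1 like a gain, steadying the growing alkene and the partial positive charge at C1. It reasoned that the agostic alkyl was the more stable form and the electron-poor alkene only a fair ligand, so the hydride end lay uphill. An uphill step, it concluded, called for a late saddle point, with Pd3-H1 almost a full bond and C1-H1 clearly broken.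

The calculation takes the reacting bonds first. In the first minimum C1-H1 is 1.23 Å, at the transition state 1.65 Å, and Pd3-H1 is 1.56 Å at the transition state and 1.53 Å in the second minimum. The guess of 1.50 Å for C1-H1 at the saddle point was 0.15 Å too short, and on Pd3-H1 at the saddle point the forecaster named 1.60 Å, which is 0.04 Å too long. The frame around them moves as well. Pd3-C1 moves from 2.26 Å in the first minimum to 2.22 Å in the transition structure, while Pd3-C5 is 2.05 Å in the first minimum, 2.13 Å in the transition state and 2.25 Å in the second minimum. C5-C1 is 1.48 Å in the first minimum, 1.41 Å in the transition state and 1.37 Å in the second minimum, and Pd3-Br6 moves from 2.44 Å in the first minimum to 2.49 Å at the saddle and to 2.56 Å in the second minimum. Pd3-C4 passes from 2.06 Å through 2.03 Å at the transition state to 2.00 Å. The bound alkene ends with its two groups on opposite sides of the double bond. At the start C5 stands across Pd3 from C4, at the end the former H1 from Br6; rearranged forms were left out.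

OrbMol v2 approximates ωB97M-V/def2-TZVPD; a small network trained at that level on similar steps corrected its electronic energies. Zero-point energy is missing from the electronic energies, and a hydrogen moves in this step. Counting starts at the first minimum, with gas-phase electronic energy. The calculation returns a barrier of 1.8 kcal/mol. The barrier comes from one starting conformer. The guess for the barrier, 6.0 kcal/mol, turned out 4.2 kcal/mol too high. Counted from the start, the final form is 4.1 kcal/mol lower, and the forecast of 3.0 kcal/mol for end minus start came out 7.1 kcal/mol too high. One barrier of the step, forward or back, lies near the method's error.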